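Both paths start from one molecule, `c1ccc(O[C@@H:3]2[CH2:1][C:9](c3ccccc3)=[N:6]2)cc1`, and a sceptic wants to know what is shared. The molecule is a four-membered ring that holds one nitrogen and one carbon-nitrogen double bond. C3 carries the phenoxy group and is bonded to N6 and C1, C1 is the methylene carbon, and C9 carries the phenyl group and is double-bonded to N6. Both paths change the same bonds. C1-C3 breaks, and the ring opens. C1-C9 rises to a double bond, N6-C3 rises to a double bond, and C9-N6 drops to a single bond.

Where, then, is the fork? The list of bonds shows none, and the difference lies in the name of the product. The Z-imidate path runs `c1ccc(O[C@@H:3]2[CH2:1][C:9](c3ccccc3)=[N:6]2)cc1>>c1ccc(O/[CH:3]=[N:6]\[C:9](c2ccccc2)=[CH2:1])cc1`, and the E-imidate path runs `c1ccc(O[C@@H:3]2[CH2:1][C:9](c3ccccc3)=[N:6]2)cc1>>c1ccc(O/[CH:3]=[N:6]/[C:9](c2ccccc2)=[CH2:1])cc1`. As drawn, the Z-imidate has the phenoxy group and C9 on the same side of N6-C3, and the E-imidate has them on opposite sides.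

What has to be known now? How far has each path come at its transition state? How high is each barrier above the shared reactant? And what, at the two saddle points, differs between them?

Bond orders are Wiberg bond orders in the IAO basis and charges are IAO charges, at B3LYP-D3(BJ)/def2-SVP. In the calculation, the transition state is central in both paths. That word needs atoms behind it, and the breaking bond is the place to look. Take the Z-imidate path. Its optimised saddle point has a C1-C3 distance of 2.15 Å at the Z-imidate transition state, with C1 with a charge of -0.41 e. The E-imidate path has a transition state with a C1-C3 distance of 2.07 Å at the E-imidate transition state, alongside C1 with a charge of -0.39 e.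

Distances and charges carry no energy, and the second question is still open. How high do these two saddle points lie? The terms have to be settled for that: unless something else is named, an energy here is an electronic energy at ωB97M-V/def2-TZVP on geometries from B3LYP-D3(BJ)/def2-SVP in the gas phase, and a barrier is counted from the reactant at its lowest located minimum. The computed answer is that from the E-imidate path to the Z-imidate path the barrier in electronic energy above the reactant at its lowest located minimum at ωB97M-V/def2-TZVP//B3LYP-D3(BJ)/def2-SVP in the gas phase goes up by 12.9 kcal/mol, from 28.9 kcal/mol to 41.8 kcal/mol. With both barriers in hand, the E-imidate path is favoured over the Z-imidate path, of the paths computed.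

A careful reader will ask at once how the two barriers look at the level that produced the geometries. There, the barrier in electronic energy above the reactant at its lowest located minimum at B3LYP-D3(BJ)/def2-SVP in the gas phase on the E-imidate path, 25.2 kcal/mol, is lower than that on the Z-imidate path, 38.1 kcal/mol.

What about the end points of the two paths? The two products are isomers, and their energies have to be checked as well. The calculation has it that the reaction energy in electronic energy between the separate, relaxed molecules of the two sides at ωB97M-V/def2-TZVP//B3LYP-D3(BJ)/def2-SVP in the gas phase on the E-imidate path, -2.5 kcal/mol, and that on the Z-imidate path, -1.5 kcal/mol, are about the same.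

Next, the third question, taken one atom at a time. What happens at C3, the carbon that carries the phenoxy group? At the saddle points, the charge on C3 at the E-imidate transition state, 0.22 e, and that at the Z-imidate transition state, 0.24 e, are about the same.

The breaking bond remains to be set side by side. In the optimised structures, C1-C3 at the Z-imidate transition state, 2.15 Å, is longer than that bond at the E-imidate transition state, 2.07 Å. And does the C1-C3 distance at the transition state go along with the barrier in this pair?

In this pair the lower barrier in electronic energy above the reactant at its lowest located minimum at ωB97M-V/def2-TZVP//B3LYP-D3(BJ)/def2-SVP in the gas phase goes with the shorter C1-C3 distance at the transition state.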